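The question is which bonds change in the step `C[Si](C)(C)O[C:3]([O:2][CH2:7][C:9]#[CH:8])=[CH2:5]>>C[Si](C)(C)O[C:3](=[O:2])[CH2:5][CH:8]=[C:9]=[CH2:7]`, and how high its barrier is. The bond to be made is C5-C8, between the methylene end of the carbon-carbon double bond and the hydrogen-bearing end of the triple bond, and the bond to be broken is O2-C7, between the oxygen O2 and the propargylic methylene carbon. The step drawn here, read from left to right, is a propargyl Claisen-type [3,3]-sigmatropic rearrangement to an allene. The reactant `[CH:8]#[C:9][CH2:7][O:2][C:3](=[CH2:5])O[Si](C)(C)C` is a silyl ketene acetal. C3 is bonded to three atoms: C5 by a double bond, O2 by a single bond, and a second, unlabelled oxygen that holds a trimethylsilyl group. C5 bears two hydrogens. O2 links C3 to C7, a methylene carbon that also bears two hydrogens. C7 is joined to C9, which bears no hydrogen and has a triple bond to C8, the terminal carbon with one hydrogen. The bonds to the second oxygen and to silicon stay as drawn on both sides. Besides the one bond formed and the one broken, four bonds change order: C3-O2 rises to a double bond, C5-C3 drops to a single bond, C7-C9 rises to a double bond, and C9-C8 drops to a double bond. At the saddle point the reacting atoms O2, C3, C5, C8, C9 and C7 form a ring of six atoms. The product `[CH2:7]=[C:9]=[CH:8][CH2:5][C:3](=[O:2])O[Si](C)(C)C` is a trimethylsilyl ester: C3 is now its carbonyl carbon, C5 is a methylene carbon linking C3 to C8, and C8, C9 and C7 make up an allene with C7 as its terminal methylene. Gas phase, electronic energies, barriers from the reactant at its lowest located minimum; the geometries come from B3LYP-D3(BJ)/def2-SVP. This step's barrier reads 21.6 kcal/mol at B3LYP-D3(BJ)/def2-SVP and 26.0 kcal/mol at ωB97M-V/def2-TZVP, a move by +4.4 kcal/mol. Its class, 112 steps computed alike, has a median of +4.7 kcal/mol for that change, with eight of ten from +4.0 kcal/mol to +6.5 kcal/mol: this step lies inside that span. What to allow for on a next step of this class computed alike: 1.8 kcal/mol around the barrier at B3LYP-D3(BJ)/def2-SVP with the class's median added, as in eight of ten or more of these steps. Held against this step: the sum, 26.3 kcal/mol, lies 0.3 kcal/mol from the barrier at ωB97M-V/def2-TZVP, 26.0 kcal/mol: inside the allowance.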